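The bonds to be made and broken carry their atom labels in the reaction as drawn: `CC[C:1](C(=O)OC)=[N+:4]=[N-:5].Br[C:8]#[CH:6]>>CC[C@@:1]1(C(=O)OC)[N:4]=[N:5][CH:6]=[C:8]1Br`. The step drawn here, read from left to right, is a 1,3-dipolar cycloaddition of a diazo compound to an alkyne. The diazo compound `CC[C:1](C(=O)OC)=[N+:4]=[N-:5]` has C1 as its diazo carbon, which bears an ethyl group and a methyl ester group; N4 is joined to C1 and carries the formal positive charge, and N5, the terminal nitrogen, carries the formal negative charge. The alkyne `Br[C:8]#[CH:6]` has its triple bond between C8, which bears the bromine, and C6, which bears the hydrogen. Two bonds form and none breaks: C1-C8 joins the diazo carbon to the brominated alkyne carbon, and N5-C6 joins the terminal nitrogen to the other alkyne carbon. C1-N4 drops to a single bond, and C8-C6 is a double bond in the product. The product `CC[C@@:1]1(C(=O)OC)[N:4]=[N:5][CH:6]=[C:8]1Br` is a ring of five atoms, C1, N4, N5, C6 and C8, and C1 is drawn there as a stereocentre of one configuration. One level serves throughout, B3LYP-D3(BJ)/def2-SVP, and the energies are electronic; a barrier is counted from the separated molecules; every structure stays as optimised in the gas phase; a solvent model changes the energy alone. In a conductor-like polarizable continuum model of acetonitrile this step's barrier is 13.7 kcal/mol; in the SMD (solvation model based on density) continuum model of acetonitrile it is 12.5 kcal/mol, and the shift is -1.2 kcal/mol. Looking at all 520 counted steps of this class, the median shift of the barrier is -0.8 kcal/mol; eight of ten lie between -1.3 kcal/mol and -0.2 kcal/mol; this step, itself counted, lies within that span. If a further step of this class is in question, the barrier in the SMD model of acetonitrile is estimated as the one in the conductor-like model of acetonitrile less 0.8 kcal/mol, in most cases within 0.6 kcal/mol (so far does the span reach from its median); such a margin leaves each model's own error aside; at 0.6 kcal/mol the margin is over half of the median's 0.8 kcal/mol: the rule says which way the barrier shifts rather than how far. This step's barrier by the rule is 13.7 kcal/mol less 0.8 kcal/mol, which is 12.9 kcal/mol, beside 12.5 kcal/mol computed in the SMD model of acetonitrile, and that leaves 0.4 kcal/mol, inside the margin; had nothing been taken off, 1.2 kcal/mol would lie between the two.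

How often such an estimate holds was counted on some computed cases of the class; for further cases it may hold less often.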